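A: The groups come first. In `C[Si](C)(C)C[C:8]#[N+:4][CH-:6]/[CH:7]=[N:3]/C>>C[Si](C)(C)C[c:8]1[n:3](C)[cH:7][cH:6][n:4]1`, C8 carries a trimethylsilylmethyl group and is triple-bonded to N4, which bears the formal plus charge. Next to N4 stands C6, a carbon with one hydrogen and the formal minus charge. C6 is joined to C7, and C7 is double-bonded to N3, which carries a methyl group.

B: So each end of the new bond carries a group. What has to change?

A: C8-N3 forms. C6-C7 rises to a double bond, C8-N4 drops to a double bond and C7-N3 drops to a single bond. The product is a five-membered ring with two nitrogens, a methyl group on one of them and the trimethylsilylmethyl group on the carbon between them.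

B: The step drawn here, read from left to right, is a ring closure of a C-imidoyl nitrile ylide to an imidazole. How high is the saddle point of that closure? Which number do we quote for it, once zero-point energy, enthalpy and free energy are on the table? And where does the step end?

A: One convention comes in here: energies are given in electronic energy at ωB97M-V/def2-TZVP//B3LYP-D3(BJ)/def2-SVP in the gas phase and a barrier is counted from the reactant at its lowest located minimum, unless something else is named. The closure of C8-N3 then has a 2.9 kcal/mol barrier at ωB97M-V/def2-TZVP//B3LYP-D3(BJ)/def2-SVP in the gas phase, in electronic energy, above the reactant at its lowest located minimum.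

B: Add the zero-point energy.

A: That gives a 2.9 kcal/mol barrier at ωB97M-V/def2-TZVP//B3LYP-D3(BJ)/def2-SVP in the gas phase, in electronic energy with zero-point energy, above the reactant at its lowest located minimum.

B: What exactly is the enthalpy of activation?

A: The enthalpy of activation is the difference in enthalpy between the saddle point and the reactant, each counted as electronic energy plus zero-point energy and thermal terms. Here the step has a 2.3 kcal/mol barrier at ωB97M-V/def2-TZVP//B3LYP-D3(BJ)/def2-SVP in the gas phase, in enthalpy, above the reactant at its lowest located minimum.

B: And free energy?

A: The same saddle point carries a 3.7 kcal/mol barrier at ωB97M-V/def2-TZVP//B3LYP-D3(BJ)/def2-SVP in the gas phase, in free energy (harmonic, 1 atm), above the reactant at its lowest located minimum.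

B: The low modes?

A: Their treatment brings in a 3.5 kcal/mol barrier at ωB97M-V/def2-TZVP//B3LYP-D3(BJ)/def2-SVP in the gas phase, in free energy (low modes after Grimme, 1 atm), above the reactant at its lowest located minimum.

B: And the standard state?

A: The other standard state gives a 3.7 kcal/mol barrier at ωB97M-V/def2-TZVP//B3LYP-D3(BJ)/def2-SVP in the gas phase, in free energy (harmonic, 1 M), above the reactant at its lowest located minimum. Its low-mode counterpart is a 3.5 kcal/mol barrier at ωB97M-V/def2-TZVP//B3LYP-D3(BJ)/def2-SVP in the gas phase, in free energy (low modes after Grimme, 1 M), above the reactant at its lowest located minimum.

B: And the shift at the geometry level?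

A: The barrier, counted from the reactant at its lowest located minimum, moves by 0.8 kcal/mol when free energy (harmonic, 1 M) takes the place of electronic energy at B3LYP-D3(BJ)/def2-SVP in the gas phase: the two values count as about the same.

B: Where does the step lead?

A: The closure has a reaction energy of -62.6 kcal/mol at ωB97M-V/def2-TZVP//B3LYP-D3(BJ)/def2-SVP in the gas phase, in electronic energy, between the minima at the two ends of the path. The geometry level gives a reaction energy of -53.8 kcal/mol at B3LYP-D3(BJ)/def2-SVP in the gas phase, in electronic energy, between the minima at the two ends of the path.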